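On seeing the two structures, the forecaster thought of polarity. The step as drawn is `CCC(=O)[N-:4][N+:6](C)=[CH2:2].CO[CH:8]=[CH2:7]>>CCC(=O)[N:4]1[N:6](C)[CH2:2][CH2:7][C@@H:8]1OC`. As drawn, from left to right, this step is a 1,3-dipolar cycloaddition of an azomethine imine to an alkene. Partner A is `[CH2:2]=[N+:6](C)[N-:4]C(=O)CC`, which bears C2, N4 and N6, and partner B is `[CH2:7]=[CH:8]OC`, which bears C7 and C8.

In partner A, C2 is a methylene end joined by a double bond to N6, which bears a methyl group and a formal positive charge. N4 is bonded to N6 and bears a formal negative charge and an acyl group. In partner B, a methoxy group stands on C8, and C7 is the unsubstituted end of the double bond. Two bonds form in the drawing, C2-C7 and N4-C8. C2-N6 drops to a single bond, and so does C7-C8. The drawn product holds a five-membered ring with two neighbouring nitrogens.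

The forecaster reasoned that the methoxy group would make C7 the nucleophilic carbon of the alkene. It reasoned that C2 would be the most electrophilic site of partner A, because the acyl group should tame the negative charge on N4. C2-C7 should therefore be the shorter of the two forming bonds at the transition state. The forecaster expected N4-C8 to stay noticeably longer, because the carbonyl should weaken the nucleophilicity of N4 and the oxygen should hold back the electrophilicity of C8 until the other bond develops. The forecaster argued that the two partners would be reactive, and that joining them into one ring would add a cost in free energy. The forecaster concluded that the transition state would be early, because the forming bonds should still be long and the dipole should be only partly pyramidalized.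

The calculation locates the saddle point with a single imaginary frequency of 337i cm-1. The geometry of the two forming bonds comes up now. The optimised structure has C2-C7 measuring 2.21 Å at the transition state. The forecast of 2.12 Å for C2-C7 was 0.09 Å too short, which counts as a hit. The other forming bond appears with N4-C8 measuring 2.40 Å. The forecast of 2.62 Å for N4-C8 was 0.22 Å too long. For scale, the ring contains C2-C7 measuring 1.54 Å at the product end of the path and N4-C8 measuring 1.46 Å.

Bond orders come next, and by bond order is meant the Wiberg bond order in the IAO basis, by charge the IAO charge, at B3LYP-D3(BJ)/def2-SVP. The saddle point has C2-C7 with a bond order of 0.36 at the transition state and N4-C8 with a bond order of 0.21. The two double bonds that react carry C2-N6 with a bond order of 1.41 and C7-C8 with a bond order of 1.51. C2-C7 has covered 36% of the way to its product bond order, and N4-C8 has covered 21% of the way to its product bond order. On average the two forming bonds stand at 29% of their change in bond order. On the place of the saddle point along the path, the blind forecast that the transition state would be early holds: the saddle point is early.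

The motion through the saddle point adds a further view. Of the stretching of the two forming bonds in the imaginary mode, C2-C7 makes up 82%. The structure has a synchronicity of 0.74 at the transition state. Along the path C2-C7 changes before N4-C8, and along the path the bonds change in one stage.

Electron flow between the partners is the next point. Partner B has given up 0.09 e of charge at the transition state. Among the frontier orbitals, the gap from the HOMO of partner B to the LUMO of partner A at B3LYP-D3(BJ)/def2-SVP, 4.6 eV, is smaller than the gap from the HOMO of partner A to the LUMO of partner B at B3LYP-D3(BJ)/def2-SVP, 6.9 eV.

Turning to energies, the level is ωB97M-V/def2-TZVP//B3LYP-D3(BJ)/def2-SVP in the gas phase, the energies are given in free energy (harmonic, 1 M) and a barrier is counted from the complex of the two partners, unless something else is named. The path computed for this step runs through the exo saddle point, though the endo one is lower in energy. Reaching the geometry of the saddle point costs each partner energy, and the electronic distortion energy of partner A at B3LYP-D3(BJ)/def2-SVP in the gas phase, 14.7 kcal/mol, is larger than that of partner B, 6.9 kcal/mol. Against this stands an electronic interaction energy of -16.4 kcal/mol between the two distorted partners at the transition state at B3LYP-D3(BJ)/def2-SVP in the gas phase. One reference value for the climb is a 5.3 kcal/mol barrier at B3LYP-D3(BJ)/def2-SVP in the gas phase, in electronic energy, above the separated molecules. The whole step carries a reaction energy of -36.4 kcal/mol at ωB97M-V/def2-TZVP//B3LYP-D3(BJ)/def2-SVP in the gas phase, in free energy (harmonic, 1 M), between the minima at the two ends of the path. The central energy of the step is a 15.7 kcal/mol barrier at ωB97M-V/def2-TZVP//B3LYP-D3(BJ)/def2-SVP in the gas phase, in free energy (harmonic, 1 M), above the complex of the two partners. The blind forecast of 17.0 kcal/mol for the barrier in free energy (harmonic, 1 M) above the complex of the two partners at ωB97M-V/def2-TZVP//B3LYP-D3(BJ)/def2-SVP in the gas phase was 1.3 kcal/mol too high, which counts as a hit.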